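`c1c(cc(cc1Cl)Oc1cncnc1)C(=O)N(C[CH:2]=[CH2:7])c1nccc(CC)[c:1]1`

How close do C7 and C1 stand at the transition state of this ring closure, and what does the closure cost? The reaction as drawn is `c1c(cc(cc1Cl)Oc1cncnc1)C(=O)N(C[CH:2]=[CH2:7])c1nccc(CC)[c:1]1>>c1c(cc(Oc2cncnc2)cc1C(N1c2nccc(CC)[c:1]2[CH2:7][CH:2]C1)=O)Cl`. As drawn, the step is an attack of an aryl radical on an allyl group that closes a six-membered ring.

In the reactant, C1 is the radical carbon of the pyridine ring. One neighbour of C1 carries the ethyl group, and the other carries the amide nitrogen. That nitrogen bears a benzoyl group, with a chlorine and a pyrimidinyloxy group on its ring, and the allyl group, whose terminal carbon is C7 and whose internal carbon is C2. One bond forms, C7-C1, and C7-C2 falls to a single bond. No bond breaks as drawn. In the product the radical centre is C2, and the new ring runs through C1, C7, C2, the methylene carbon, the amide nitrogen and the pyridine carbon bearing that nitrogen.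

How long is the forming bond at the saddle point, and where does C7-C2 stand there? The calculation places C7-C1 at 2.34 Å at the saddle point, next to C7-C2 at 1.34 Å in the transition structure. For comparison, the structures on either side have C7-C2 at 1.32 Å at the reactant end of the path and C7-C2 at 1.49 Å at the path's product end. The new ring contains C7-C1 at 1.51 Å in the path's last minimum.

What is the barrier, and where does the step finish? For the energies, gas-phase free energy (low modes treated after Grimme, 1 atm and 298 K) is meant, counted from the path's first minimum. Energies and structures stem from a neural network potential, OrbMol v2. The ring closure carries a 5.1 kcal/mol barrier. The step finishes with a -37.8 kcal/mol reaction energy, between the two end minima. The barrier comes from one initial conformer. The potential was fitted to ωB97M-V in def2-TZVPD.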